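`C[CH:2]1NC(N)[C:5]1=O.[OH2:7]`

The groups at the reacting carbons can be read straight off the drawing: C2 carries a methyl group and one hydrogen, C5 is a ketone carbon, and the two are bonded to each other in a four-membered ring: `C[CH:2]1NC(N)[C:5]1=O.[OH2:7]>>C[CH2:2]NC(N)[C:5](=O)[OH:7]`. The steps classed with this one are steps that start from two molecules, taken from a public data set and computed anew; they share one pattern of bonds with it: a carbon-hydrogen bond forms, a carbon-oxygen bond forms, a carbon-carbon bond breaks and a hydrogen-oxygen bond breaks. The class takes in which changing bonds share an atom and leaves out all else in a structure; in size the members go up to 10 non-hydrogen atoms. The ring holds three carbons and one nitrogen. From C2 the path round it passes to the ring nitrogen, which carries a hydrogen, then to a carbon with one hydrogen and an amino group, and then to C5, which is bonded back to C2. The other partner is water, with O7 bonded to H7 and to a second hydrogen. In this step O7-H7 breaks and C2-H7 forms, while the water oxygen attaches to the ketone carbon as C5-O7 forms. C2-C5 breaks in the same step, and the ring opens. At the saddle point C2, C5, O7 and H7 form a ring of four atoms. The product is an open chain: C2 is now the methylene carbon of an ethyl group on the nitrogen, and C5 is the carbon of a carboxylic acid, with O7 as its hydroxyl oxygen. On geometries from B3LYP-D3(BJ)/def2-SVP throughout: electronic energies in the gas phase, with barriers from the separated molecules. 44.6 kcal/mol at B3LYP/def2-SVP, 40.5 kcal/mol at B3LYP-D3(BJ)/def2-SVP: this step's barrier moves by -4.1 kcal/mol between the two. In its class, 69 steps computed alike, the same change comes to -4.2 kcal/mol in the median and to between -5.2 kcal/mol and -3.4 kcal/mol in eight of ten: this step lies inside that span. The barrier at B3LYP/def2-SVP with the class's median added came within 1.0 kcal/mol of the barrier at B3LYP-D3(BJ)/def2-SVP in eight of ten or more of these steps: allow for as much on a next step of the class. Taken as it is, this step's barrier at B3LYP/def2-SVP misses the one at B3LYP-D3(BJ)/def2-SVP by 4.1 kcal/mol; once the median is added the distance is 0.1 kcal/mol (the sum: 40.4 kcal/mol): within the allowance. The 69 steps counted include this step. On the same geometries the more reliable ωB97M-V/def2-TZVP gives this step a barrier of 51.7 kcal/mol.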